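The 3-chlorophenyl member is `C[C:6](C)=[N+:4](c1cccc(Cl)c1)[BH3-:1]>>C[CH:6](C)[N:4](c1cccc(Cl)c1)[BH2:1]`, and the benzyl member is `C[C:6](C)=[N+:4](Cc1ccccc1)[BH3-:1]>>C[CH:6](C)[N:4](Cc1ccccc1)[BH2:1]`. One class holds both reactions shown: taken from left to right as drawn, either one is a hydride shift from boron to carbon in the Lewis adduct of a borane and an imine.

The single change between the two structures is the group on N4: a 3-chlorophenyl ring in the 3-chlorophenyl member, a benzyl group in the benzyl member. On the left-hand side of each reaction stands the adduct itself. B1 carries three hydrogens, one of them H1, and is bonded to N4; N4 is joined by a double bond to C6, which bears two methyl groups. N4 has a formal positive charge and B1 a formal negative one. On the right-hand side stands a neutral molecule with no formal charges, in which B1 has two hydrogens left and C6, now bearing the former H1, forms an isopropyl group on N4. The H1-C6 bond is new, the B1-H1 bond is gone, and C6-N4 drops to a single bond. On both sides of each reaction, the changed group stands on N4, an atom whose bonds change. In the 3-chlorophenyl member a ring carbon is bonded directly to N4, and the chlorine stands further off, at the meta position of that ring. In the benzyl member a methylene carbon is bonded to N4, and the phenyl ring stands on that methylene carbon, further off.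

Structures are not part of the comparison: reactants and products are the gas-phase ones in both media; what is compared throughout is the electronic reaction energy at B3LYP-D3(BJ)/def2-SVP; one definition serves both members: right-hand side less left-hand side, taken between the reactant and the product, each at its lowest located minimum; a difference of 1.0 kcal/mol or less is too close to call; above that, the lower reaction energy is the more negative or less positive one. Taken in the gas phase, the reaction energy is -24.3 kcal/mol in the 3-chlorophenyl member's case and -23.1 kcal/mol in the benzyl member's: the 3-chlorophenyl member is lower in reaction energy by 1.2 kcal/mol. The reaction energies in a conductor-like polarizable continuum model of acetonitrile are -17.4 kcal/mol (the 3-chlorophenyl member) and -16.9 kcal/mol (the benzyl member); the two differ by 0.5 kcal/mol: too close to call. On paper, the benzyl member's reaction forwards and the 3-chlorophenyl member's backwards add up to an exchange, whose energy is the benzyl member's reaction energy less the 3-chlorophenyl member's. As the medium changes, the 3-chlorophenyl member's reaction energy shifts by +6.9 kcal/mol, the benzyl member's by +6.2 kcal/mol; the difference reads +1.2 kcal/mol in the gas phase and +0.5 kcal/mol in the conductor-like model of acetonitrile and so changes by 0.7 kcal/mol. The count for this class covers 115 pairs built from 80 reactions: a reaction energy shifts by 5.5 kcal/mol in the median, a difference by 0.6 kcal/mol (sizes only); eight in ten differences change by 1.0 kcal/mol at most; a lower member can be named in the gas phase in 79 pairs: in the conductor-like model of acetonitrile the same member is lower in 69, the other in none, and the call is too close in 10; this pair is part of that count. For one more pair from the class, take the difference as it stands in the gas phase and use that value in the conductor-like model of acetonitrile: eight pairs out of ten stay within 1.0 kcal/mol; the lower member stays the lower in 69 of 79 pairs that can be ranked; single reaction energies are shifted at least twice as much, 5.5 kcal/mol against 0.6 kcal/mol in the median; what is measured is the change of medium, not the error of the continuum model. The rule, applied to this pair, misses by 0.7 kcal/mol, within the 1.0 kcal/mol allowed; and a ranking is possible in the gas phase (the 3-chlorophenyl member lower) but not in the conductor-like model of acetonitrile.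

How often such an estimate holds was counted on some computed cases of the class; for further cases it may hold less often.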